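`C/[N:1]=[N+:9](\C)[N-:6]C(=O)C(F)(F)F.C1CC1[CH:8]=[CH2:4]>>C[N:1]1[N:9](C)[N:6](C(=O)C(F)(F)F)[CH2:4][C@H:8]1C1CC1`

`C/[N:1]=[N+:9](\C)[N-:6]C(=O)C(F)(F)F.C[CH:8]=[CH2:4]>>C[N:1]1[N:9](C)[N:6](C(=O)C(F)(F)F)[CH2:4][C@H:8]1C`

Read from left to right, both reactions drawn here are of one class: each is a 1,3-dipolar cycloaddition of an azimine to an alkene.

Both members start from the same azimine, a chain of three nitrogens in the order N1, N9, N6. N1 carries a methyl group and is double-bonded to N9, which carries the formal plus charge and another methyl group. N6 carries the formal minus charge and a trifluoroacetyl group. Both members also use a terminal alkene with the double bond C8-C4, where C4 is the bare methylene end and C8 is the carbon with one hydrogen and one substituent. The bond changes are the same in both: N1-C8 forms and N6-C4 forms, two new bonds. N1-N9 drops to a single bond, and C8-C4 drops to a single bond. No single bond breaks in the drawing.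

The one group that differs sits on C8, an atom that takes a new bond. In the cyclopropyl member, drawn first, that group is a cyclopropyl ring joined through one of its carbons; in the methyl member, drawn second, it is a methyl group. Each product is a saturated five-membered ring of three nitrogens and two carbons, with no formal charges. The azimine's methyl groups stay on N1 and N9, the trifluoroacetyl group stays on N6, and the substituent on C8 stays intact.

The barriers are told in electronic energy, in the gas phase; one set of geometries, from B3LYP-D3(BJ)/def2-SVP, serves both levels; the zero of both barriers is the separated molecules; which barrier is the lower is said only for gaps over 1.0 kcal/mol.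

At B3LYP-D3(BJ)/def2-SVP, the cyclopropyl member has a barrier of 4.1 kcal/mol and the methyl member one of 6.2 kcal/mol; the cyclopropyl member's is the lower by 2.1 kcal/mol.

The cyclopropyl member's barrier stands at 11.1 kcal/mol and the methyl member's at 12.7 kcal/mol at B3LYP-D3(BJ)/def2-TZVP; the gap is 1.6 kcal/mol, and the lower barrier is the cyclopropyl member's.

With the change of level the cyclopropyl member's barrier moves by +7.0 kcal/mol and the methyl member's by +6.5 kcal/mol; the gap, the methyl member's barrier less the cyclopropyl member's, goes from +2.1 kcal/mol to +1.6 kcal/mol: a move of 0.5 kcal/mol.

Over 189 counted pairs, made of 162 reactions of this class, the median size of a barrier's move is 6.3 kcal/mol, that of a gap's move 0.7 kcal/mol; 1.3 kcal/mol or less holds for eight of ten gaps; of the 117 pairs whose gap is called at B3LYP-D3(BJ)/def2-SVP, the order is kept at B3LYP-D3(BJ)/def2-TZVP by 86, turned round by none and too close to call for 31; this pair is one of those counted.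

When a further pair of the class is taken up, the gap at B3LYP-D3(BJ)/def2-SVP stands for the gap at B3LYP-D3(BJ)/def2-TZVP, give or take 1.3 kcal/mol in eight cases of ten; a single barrier is another matter: its median move, 6.3 kcal/mol, is at least twice the gap's, 0.7 kcal/mol; how true either level is lies outside these numbers.

Here the gap moves by 0.5 kcal/mol and so lies within the 1.3 kcal/mol that eight of ten keep; the order of the two holds, with the cyclopropyl member the lower at B3LYP-D3(BJ)/def2-SVP as at B3LYP-D3(BJ)/def2-TZVP.

How often such an estimate holds was counted on some computed cases of the class; for further cases it may hold less often.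

The members are compared by their endo transition states, and the exo ones are left out.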